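`C[C:7]([CH3:6])=[CH:8][N-:4][N+:10]#[C:2]c1cccnc1`

Two methyl groups on C7 and a pyridyl group on C2 stand next to the reacting atoms in the reaction as drawn, `C[C:7]([CH3:6])=[CH:8][N-:4][N+:10]#[C:2]c1cccnc1>>C[C:7](=[CH2:6])/[CH:8]=[N:4]\[N:10]=[CH:2]\c1cccnc1`. As drawn, from left to right, this step is a [1,6] shift of hydrogen from a methyl group, cis to the dipole on the far carbon of the vinyl group, to the nitrile carbon of an N-vinyl nitrile imine, giving an azine. This shift is one of two rival steps of this nitrile imine, and this calculation does not show it to beat the other, ring closure to a 4H-pyrazole. The reactant is neutral overall and carries formal charges: a negative charge on N4 and a positive charge on N10, which is triply bonded to C2. C8 carries one hydrogen, joins C7 through a double bond and is bonded to N4. The chain from C6 to C2 runs through C7, C8, N4 and N10. H6 is one of the three hydrogens on C6, and C2 carries no hydrogen. H6 passes from C6 to C2: H6-C6 breaks and H6-C2 forms. C6-C7 rises to a double bond, giving a methylene end on C7. C7-C8 drops to a single bond. C8-N4 rises to a double bond. N10-C2, a triple bond in the reactant, is a double bond in the product, where C2 bears the former H6. The product carries no formal charge. No structure was relaxed in a solvent model: each such model acts on the gas-phase geometries as they are; every barrier here is an electronic energy at B3LYP-D3(BJ)/def2-SVP; barriers are heights above the reactant at its lowest located minimum. This step's barrier is 25.2 kcal/mol in the gas phase and 24.3 kcal/mol in a conductor-like polarizable continuum model of acetonitrile: the change of medium shifts the barrier by -0.9 kcal/mol. Among the steps counted for the class, 99 in all, the shifts centre on a median of -0.7 kcal/mol, with eight of ten inside -1.1 kcal/mol to -0.3 kcal/mol; this step, itself counted, lies within that span. Where a further step of this class comes in, the class's rule gives that step's barrier in the conductor-like model of acetonitrile as the one in the gas phase less 0.7 kcal/mol; the margin that goes with the estimate is 0.4 kcal/mol, the span's greatest distance from the median; what the margin covers is the shift's spread among the counted steps, not a model's error; at 0.4 kcal/mol the margin is over half of the median's 0.7 kcal/mol: the rule says which way the barrier shifts rather than how far. With this step's own numbers the rule reads 25.2 kcal/mol less 0.7 kcal/mol, or 24.5 kcal/mol, beside 24.3 kcal/mol computed in the conductor-like model of acetonitrile, so that 0.2 kcal/mol lies between the two, inside the margin; without the 0.7 kcal/mol of the rule the gap is 0.9 kcal/mol.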